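We start with what the forecaster could see: the two structures, the bonds that change, the level, the medium and the question put to it. It could see no number of the calculation. So we draw on the board what it had in front of it: `C[S:9]Cc1ccco1.C[S+:4](C)[CH3:8]>>C[S@@+:9](Cc1ccco1)[CH3:8].C[S:4]C`. As drawn, from left to right, this step is a bimolecular transfer of an alkyl group from an onium salt to a sulfide. Partner A is `C[S:9]Cc1ccco1`, which bears S9, and partner B is `C[S+:4](C)[CH3:8]`, which bears S4 and C8. Partner A is neutral, and S9 carries a methyl group and a methylene group joined to a furan ring. Partner B has its formal positive charge on S4, which holds three methyl groups, and C8 is one of them. S9-C8 forms and C8-S4 breaks.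

The forecaster reasoned that one sulfur-carbon bond would be made while an equivalent one would be lost. It reasoned that the furan ring would make S9 a slightly weaker nucleophile than the sulfur that departs. The forecaster expected a central transition state, with C8 roughly midway between the two sulfur atoms. The forecaster reasoned that each partial bond would be stretched beyond a normal carbon-sulfur single bond. It expected S9-C8 to be marginally shorter than in a symmetric case and C8-S4 to be a little longer. It expected a moderately slow transfer that would spread the charge over the two sulfur atoms. The forecaster expected the barrier above the complex to exceed that of a symmetric exchange, because the sulfur bearing the furan ring should be the weaker donor.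

Now we leave the forecast and open the calculation. The saddle point comes with a single imaginary frequency of 488i cm-1, and along the path the bonds change in one stage. How long are the two partial bonds there? On the side of S9, the optimised structures have an S9-C8 distance of 1.81 Å at the product end of the path and an S9-C8 distance of 2.36 Å at the transition state. The forecast of 2.32 Å for S9-C8 is 0.04 Å shorter than the calculated value and counts as a hit. On the side of S4, we write down a C8-S4 distance of 1.81 Å at the reactant end of the path and a C8-S4 distance of 2.39 Å at the transition state. The forecast of 2.38 Å for C8-S4 is 0.01 Å shorter than the calculated value and counts as a hit.

How far have the bonds come? The bond orders are of Wiberg's kind, in the IAO basis and the charges are IAO charges, at B3LYP-D3(BJ)/ma-def2-SVP (with p functions on hydrogen). In the calculation we read S9-C8 with a bond order of 0.47 at the transition state and C8-S4 with a bond order of 0.44. S9-C8 has covered 47% of the way to its product bond order, and C8-S4 has covered 56% of the way to its product bond order. The two forming and breaking bonds have made 52% of their change in bond order on average, and we note a synchronicity of 0.91 at the transition state. Then the motion across the saddle: S9-C8 makes up 50% of the stretching of the two forming and breaking bonds in the imaginary mode, and C8-S4 makes up 50% of the stretching of the two forming and breaking bonds in the imaginary mode. The blind forecast that the transition state would be central holds: this is a central transition state.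

Where does the charge go? We set S9 with a charge of 0.04 e at the reactant end of the path beside S9 with a charge of 0.32 e at the transition state. For the carbon in transit we write C8 with a charge of -0.49 e at the reactant end of the path beside C8 with a charge of -0.34 e at the transition state. The departing sulfur shows S4 with a charge of 0.76 e at the reactant end of the path beside S4 with a charge of 0.32 e at the transition state. The frontier orbitals go on the board too: we note the HOMO of partner A at -6.3 eV at B3LYP-D3(BJ)/ma-def2-SVP (with p functions on hydrogen) and the LUMO of partner B at -0.3 eV at B3LYP-D3(BJ)/ma-def2-SVP (with p functions on hydrogen). On the pairing of the orbitals, the gap from the HOMO of partner A to the LUMO of partner B at B3LYP-D3(BJ)/ma-def2-SVP (with p functions on hydrogen), 6.0 eV, is smaller than the gap from the HOMO of partner B to the LUMO of partner A at B3LYP-D3(BJ)/ma-def2-SVP (with p functions on hydrogen), 8.9 eV.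

And what does the climb cost? Here the level is M06-2X/def2-TZVP//B3LYP-D3(BJ)/ma-def2-SVP (with p functions on hydrogen) in a conductor-like polarizable continuum model of acetonitrile, energies are told in free energy (low modes after Grimme, 1 atm) and a barrier is measured from the complex of the two partners, save where something else is named; the geometries were optimised in that medium too. The 0.5 kcal/mol of electronic energy to distort partner A, the 32.3 kcal/mol of electronic energy to distort partner B and the electronic interaction energy of -14.8 kcal/mol between them add up to the barrier of 18.0 kcal/mol in electronic energy above the separated molecules at B3LYP-D3(BJ)/ma-def2-SVP (with p functions on hydrogen) in a conductor-like polarizable continuum model of acetonitrile. The step as a whole comes with a reaction energy that comes to 2.2 kcal/mol between the minima at the two ends of the path, in free energy (low modes after Grimme, 1 atm) at M06-2X/def2-TZVP//B3LYP-D3(BJ)/ma-def2-SVP (with p functions on hydrogen) in a conductor-like polarizable continuum model of acetonitrile. Last on the board stands a barrier of 28.0 kcal/mol above the complex of the two partners, in free energy (low modes after Grimme, 1 atm) at M06-2X/def2-TZVP//B3LYP-D3(BJ)/ma-def2-SVP (with p functions on hydrogen) in a conductor-like polarizable continuum model of acetonitrile. The blind forecast of 23.0 kcal/mol for the barrier in free energy (low modes after Grimme, 1 atm) above the complex of the two partners at M06-2X/def2-TZVP//B3LYP-D3(BJ)/ma-def2-SVP (with p functions on hydrogen) in a conductor-like polarizable continuum model of acetonitrile lies 5.0 kcal/mol under the calculated value.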